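`[CH:1]#[N+:5][NH-:4].CO[C:3](C)=[CH2:9]`

Two bonds have to be made in this step, C1-C9 and N4-C3, and none is broken outright. The reactants are `[CH:1]#[N+:5][NH-:4]`, a chain of three heavy atoms with a formal positive charge on N5 and a formal negative charge on N4, and `CO[C:3](C)=[CH2:9]`, an alkene whose C3 bears both a methoxy and a methyl group while C9 is an unsubstituted methylene end. C1 and N4 are the two termini of the first molecule, C9 and C3 the two carbons of the double bond of the second. As drawn, C9-C3 drops to a single bond, and the triple bond C1-N5 is drawn as a double bond in the product `CO[C@@:3]1(C)[NH:4][N:5]=[CH:1][CH2:9]1`, a ring of five members in which C3 has become a stereocentre. At the saddle point the reacting atoms C1, N5, N4, C3 and C9 form a ring of five atoms.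

The structures say which atoms join; they give no energy. How high is the barrier to this ring closure, and how does the number depend on the level at which it is evaluated? A convention is needed before any value is quoted: the level is B3LYP-D3(BJ)/def2-SVP in the gas phase and the energies are given in electronic energy, unless something else is named; a barrier is counted from the separated molecules. The saddle point and the minima on both sides were optimised at that level, and every other level enters as a single point on those structures.

At the geometry's own level the calculation finds a 6.2 kcal/mol barrier in electronic energy above the separated molecules at B3LYP-D3(BJ)/def2-SVP in the gas phase. The accompanying energy change of the step is a -62.5 kcal/mol reaction energy in electronic energy between the separate, relaxed molecules of the two sides at B3LYP-D3(BJ)/def2-SVP in the gas phase.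

What remains when the dispersion correction is left out and everything else is kept? The result is an 11.9 kcal/mol barrier in electronic energy above the separated molecules at B3LYP/def2-SVP//B3LYP-D3(BJ)/def2-SVP in the gas phase, beside a -56.2 kcal/mol reaction energy in electronic energy between the separate, relaxed molecules of the two sides at B3LYP/def2-SVP//B3LYP-D3(BJ)/def2-SVP in the gas phase. For the correction itself, at B3LYP-D3(BJ)/def2-SVP, in electronic energy, the D3(BJ) dispersion term lowers the barrier, counted from the separated molecules, by 5.7 kcal/mol.

The remaining level changes both the functional and the basis set. Here the computed values are a 7.9 kcal/mol barrier in electronic energy above the separated molecules at PBE0-D3(BJ)/def2-TZVP//B3LYP-D3(BJ)/def2-SVP in the gas phase and a -66.3 kcal/mol reaction energy in electronic energy between the separate, relaxed molecules of the two sides at PBE0-D3(BJ)/def2-TZVP//B3LYP-D3(BJ)/def2-SVP in the gas phase. As for the shift, set against B3LYP-D3(BJ)/def2-SVP, PBE0-D3(BJ)/def2-TZVP//B3LYP-D3(BJ)/def2-SVP raises the barrier, counted from the separated molecules, by 1.7 kcal/mol, both in electronic energy in the gas phase.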